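Student: How far does the barrier of this step depend on the kind of calculation, and what should I allow for on a next step of its kind?

Tutor: Begin with the drawing, `C[N:6](O)[O:3][CH:8](C)C>>C[N+:6](O)([O-:3])[CH:8](C)C`, where N6 carries a methyl group, a hydroxyl group and O3, and O3 links it to C8, the carbon of an isopropyl group, which bears two methyl groups and one hydrogen. The steps classed with this one are steps that start from one molecule, taken from two public data sets and computed anew; they share one pattern of bonds with it: a carbon-nitrogen bond forms and a carbon-oxygen bond breaks. Membership goes by the changing bonds and by which of them share an atom, not by what else the molecule bears; the largest member has 10 non-hydrogen atoms.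

The reactant is an open chain at its reacting atoms, with N6, O3 and C8 joined in a row. Both N6 and O3 are uncharged as drawn, N6 with three neighbours and O3 with two. The isopropyl group shifts from O3 to N6: the C8-O3 bond breaks and the C8-N6 bond forms. At the saddle point, C8, O3 and N6 form a ring of three atoms. The product has the new C8-N6 bond, and N6 now bears four groups, namely methyl, hydroxyl, isopropyl and O3, with a formal positive charge. O3, bound to N6 alone, bears a formal negative charge.

Geometries from B3LYP-D3(BJ)/def2-SVP; on them electronic energies in the gas phase, barriers from the minimum at the reactant end of the path. From B3LYP/def2-SVP to B3LYP-D3(BJ)/def2-SVP this step's barrier goes from 68.8 kcal/mol to 67.7 kcal/mol: by -1.1 kcal/mol. For that change the class's median is -0.8 kcal/mol over 120 steps computed alike; eight of ten lie between -1.8 kcal/mol and -0.2 kcal/mol; this step lies inside that span. The class moves by -0.8 kcal/mol in the median, by less than its allowance; on a single step the median may help or not; the barrier at B3LYP-D3(BJ)/def2-SVP of a next step computed alike is estimated by its barrier at B3LYP/def2-SVP with the class's median added, give or take 1.0 kcal/mol: of the steps counted, eight of ten or more bear that out. This step's own barriers, 68.8 kcal/mol at B3LYP/def2-SVP and 67.7 kcal/mol at B3LYP-D3(BJ)/def2-SVP, differ by 1.1 kcal/mol; the sum with the median, 68.0 kcal/mol, is 0.3 kcal/mol off, within the allowance. The 120 steps counted include this step.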